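`O=[C:1]1C[O:6][CH2:3]1`

I start with the bonds. C1-H3 forms. C3-H3 breaks. C1-C3 breaks. That is the whole list of bonds that form or break, and I keep it in front of me.

Now the starting structure, `O=[C:1]1C[O:6][CH2:3]1`. It is a ring of four atoms: the carbonyl carbon C1, a methylene carbon, the oxygen O6, and C3. C3 carries H3 and sits between O6 and C1. I commit to that picture.

What happens to H3? It leaves C3 and lands on C1, the neighbouring atom. The bond between those two carbons goes in the same step, so the four-membered ring opens. C1 keeps its carbonyl oxygen and its methylene neighbour, and now holds the former H3 as well. That end has become an aldehyde group.

What is left at the other end? C3 has given up one hydrogen and one carbon. It is bonded only to O6 and one remaining hydrogen. The product is drawn as `O=[CH:1]C[O+:6]=[CH-:3]`, with a formal positive charge on O6 and a formal negative charge on C3. In the drawing, C3-O6 rises to a double bond.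

The reacting atoms are C1, C3 and H3. At the saddle point they form a ring of three atoms. The hydrogen bridges the very bond that is being cut. I fix that shape in my mind and move on.

Now I need energies, and I need to say what they mean. For all that comes next, the level is B3LYP-D3(BJ)/def2-SVP in the gas phase and the energies are given in electronic energy, unless something else is named; a barrier is counted from the minimum at the reactant end of the path. The saddle point and the minima on both sides were optimised at that level. Every other level is a single point on those geometries.

How high is the climb at the geometry's own level? The calculation gives a barrier of 65.2 kcal/mol in electronic energy above the minimum at the reactant end of the path at B3LYP-D3(BJ)/def2-SVP in the gas phase. And where does the path end? The calculation gives a reaction energy in electronic energy between the minima at the two ends of the path at B3LYP-D3(BJ)/def2-SVP in the gas phase that comes to 51.5 kcal/mol.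

What does the number do when the level changes? I go through the names in order. I begin with the same name minus its dispersion term, and there the calculation gives a barrier of 65.1 kcal/mol in electronic energy above the minimum at the reactant end of the path at B3LYP/def2-SVP//B3LYP-D3(BJ)/def2-SVP in the gas phase. As for the shift, set against B3LYP-D3(BJ)/def2-SVP, B3LYP/def2-SVP//B3LYP-D3(BJ)/def2-SVP moves the barrier, counted from the minimum at the reactant end of the path, by 0.0 kcal/mol, which counts as about the same, both in electronic energy in the gas phase.

Next name, next basis set. Here the calculation gives a barrier of 66.9 kcal/mol in electronic energy above the minimum at the reactant end of the path at M06-2X/def2-TZVP//B3LYP-D3(BJ)/def2-SVP in the gas phase. As for the shift, set against B3LYP-D3(BJ)/def2-SVP, M06-2X/def2-TZVP//B3LYP-D3(BJ)/def2-SVP raises the barrier, counted from the minimum at the reactant end of the path, by 1.7 kcal/mol, both in electronic energy in the gas phase. The end of the path comes with a reaction energy in electronic energy between the minima at the two ends of the path at M06-2X/def2-TZVP//B3LYP-D3(BJ)/def2-SVP in the gas phase that comes to 50.7 kcal/mol.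

One level remains. Here the calculation gives a barrier of 66.6 kcal/mol in electronic energy above the minimum at the reactant end of the path at ωB97M-V/def2-TZVP//B3LYP-D3(BJ)/def2-SVP in the gas phase. The end of the path comes with a reaction energy in electronic energy between the minima at the two ends of the path at ωB97M-V/def2-TZVP//B3LYP-D3(BJ)/def2-SVP in the gas phase that comes to 50.8 kcal/mol. As for the shift, set against B3LYP-D3(BJ)/def2-SVP, ωB97M-V/def2-TZVP//B3LYP-D3(BJ)/def2-SVP raises the barrier, counted from the minimum at the reactant end of the path, by 1.4 kcal/mol, both in electronic energy in the gas phase.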